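`C[Si](C)(C)O[C@H:2](C)/[CH:4]=[CH:3]\[CH:5]=[CH2:6]`

C2 carries a trimethylsilyloxy group through its oxygen, a methyl group, the hydrogen H2 and the alkene carbon C4, four different substituents that make it a stereocentre as drawn. C4 is doubly bonded to C3, C3 is singly bonded to C5, and C5 is doubly bonded to C6, a terminal methylene carbon. The labels do not run in chain order: along the chain they read C2, C4, C3, C5, C6. C4, C3 and C5 each bear one hydrogen, and C2 and C5 are drawn on the same side of the double bond between C4 and C3. The reaction as drawn is `C[Si](C)(C)O[C@H:2](C)/[CH:4]=[CH:3]\[CH:5]=[CH2:6]>>C[Si](C)(C)O/[C:2](C)=[CH:4]\[CH:3]=[CH:5]/[CH3:6]`. As drawn, from left to right, this step is a [1,5]-sigmatropic hydrogen shift. H2 leaves C2 and arrives at C6, the other end of the chain: the H2-C2 bond breaks and the H2-C6 bond forms. Along the carbons between them, C2-C4 rises to a double bond, C4-C3 drops to a single bond, C3-C5 rises to a double bond and C5-C6 drops to a single bond. The trimethylsilyloxy group and the methyl group stay on C2, and no bond within them changes, so reactant and product are isomers. The product is a silyl enol ether in which C2 bears the oxygen and the methyl group and no hydrogen, so the stereocentre is gone. The oxygen and C3 are drawn on the same side of the new C2-C4 double bond. C6 is now a methyl group on C5, and C4 and C6 are drawn on the same side of the new C3-C5 double bond. Counted from the reactant at its lowest located minimum: electronic energies, gas phase, geometries from B3LYP-D3(BJ)/def2-SVP throughout. Between B3LYP-D3(BJ)/def2-SVP and B3LYP-D3(BJ)/def2-TZVP this step's barrier moves by +2.9 kcal/mol: from 32.9 kcal/mol to 35.8 kcal/mol. That move has a median of +1.4 kcal/mol in its class (502 steps computed alike) and runs from +0.7 kcal/mol to +1.9 kcal/mol in eight of ten: this step lies over the upper end of that span. A next step of this class computed alike: its barrier at B3LYP-D3(BJ)/def2-SVP plus the class's median, give or take 0.7 kcal/mol, is what to expect at B3LYP-D3(BJ)/def2-TZVP: it held in eight of ten or more of these steps. For this step the sum is 34.3 kcal/mol and the barrier at B3LYP-D3(BJ)/def2-TZVP 35.8 kcal/mol: 1.5 kcal/mol apart, outside the allowance.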